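Put yourself where the forecaster stood. What could it see? The structures, the bonds that change, the level, the medium and the question asked. What could it not see? Any number from the calculation. You start from the same drawing: `N1(c2nc(c[c:2]([Cl:8])n2)-c2cocc2)CCN(CC1)C.c1[c:5]([O-:9])cccc1>>c1c(coc1)-c1nc(n[c:2]([O:9][c:5]2ccccc2)c1)N1CCN(CC1)C.[Cl-:8]`. The step is an attack of an anion at a halogen-bearing aromatic carbon.

Now read the labels. C2 is a ring carbon of the substrate and bears Cl8. O9 is the anionic oxygen of the phenoxide, and it sits on C5. Between the two sides, C2-O9 forms and C2-Cl8 breaks. The substrate's middle ring has six atoms, two of them nitrogen.

What did the forecaster make of this? The forecaster reasoned that the pyrimidine ring would be electron-poor, with two nitrogens able to take up the negative charge as the oxygen added. It argued that the piperazinyl nitrogen would donate into the ring and blunt that electrophilicity. The forecaster judged the phenoxide a soft, weakly basic nucleophile, so addition should be not especially favourable. Bare anions should be very reactive, but the forecaster reasoned that the attraction between the partners would be partly given up as charge spread into the ring. From that balance the forecaster inferred a figure for the barrier. The forecaster reasoned that bond formation should be fairly advanced at the transition state, since the ring would have to rehybridise at C2 before chloride could go. It pictured C2-O9 as stretched relative to a normal aryl ether bond. It expected C2-Cl8 to be lengthened moderately, reflecting partial departure of the chloride.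

Now you can open the calculation. A neural network potential named OrbMol v2 yielded energies and coordinates. Numbers mean gas-phase electronic energy, counted from the two partners' complex.

What does the whole step release or cost? Between its two sides the step shows a -22.6 kcal/mol reaction energy between the minima at either end, with the products together as one complex. And how high is the climb? This step has a barrier of 8.7 kcal/mol. The blind guess of 14.0 kcal/mol for the barrier was 5.3 kcal/mol too high. A single arrangement and conformer of the partners was followed, and a lower one may exist.

Turn to the geometry. Bond orders (Wiberg) and charges are from GFN2-xTB. Begin with the forming bond. The transition state carries a bond order of 0.44 for C2-O9 at the transition state, and it shows a C2-O9 distance of 1.85 Å at the saddle point. The guess of 1.85 Å for C2-O9 proved right to the printed digit. The product side has C2-O9 at 1.35 Å at the end of the path.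

What about the bond from O9 into the phenoxide's own ring? The transition state has a bond order of 1.24 for C5-O9 at the saddle point.

Finally, look at the chlorine. The reactant side has C2-Cl8 at 1.75 Å at the start of the path. The transition state carries a bond order of 0.87 for C2-Cl8 in the transition state, and it shows C2-Cl8 of length 1.80 Å at the transition state. The forecast of 2.10 Å for C2-Cl8 lay 0.30 Å too long. The potential imitates ωB97M-V/def2-TZVPD. A correction fitted to DFT on like steps lowered the energy of the saddle point by three tenths of a kcal/mol.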